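I start at the metal, with the whole step in front of me: `[Au+:2]<-1(<-[P:5](C(C)C)(C(C)C)C(C)C)<-[C:1](C)#[C:3]1c1cn([C@H]2CS[C@H](O2)COC(OCCC(C)C)=O)c(nc1[NH2:4])=O>>[Au:2]([C:3]1c2c([NH2+:4][C:1]=1C)nc(n([C@H]1CS[C@H](O1)COC(OCCC(C)C)=O)c2)=O)<-[P:5](C(C)C)(C(C)C)C(C)C`. The ligands on Au2 at the start include triisopropylphosphine. The alkyne also sits on Au2, held side-on through C1 and C3. C1 carries a methyl group, and C3 carries a carbon of the pyrimidinone ring. N4 is the amino nitrogen on the adjacent ring carbon. A ring nitrogen of the pyrimidinone bears the oxathiolane, and the oxathiolane bears a carbonate chain with an isopentyl end. I set that far end aside for now.

The step is the closure of a five-membered ring by a neighbouring heteroatom on a gold-bound alkyne. In the end drawing the new ring holds C1, C3, N4 and two carbons of the pyrimidinone. Au2 sits on C3 alone there, with P5 still on the metal, and N4 carries the positive charge. By the drawing, C1-N4 forms while Au2-C1 breaks. The origin of both energies and geometries is OrbMol v2 (a neural network potential). The whole is a singly charged cation, taken without a counterion. This is one step of the cycle, from a complex treated as formed.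

The drawing leaves me with questions. How far apart are C1 and N4 at the transition state? Has Au2 let go of C1 by then? Does the alkyne stretch on the way? What does the gold do at C3, and what happens to the line through P5? What does the step cost?

I take the new bond first. C1-N4 moves from 2.20 Å in the transition state to 1.52 Å after the step. Now the metal. At the transition state Au2-C1 reads 2.78 Å; it is 2.28 Å before the step and 3.06 Å after the step. Au2-C3 passes from 2.31 Å before the step to 2.11 Å in the transition structure and to 2.07 Å after the step. Then the alkyne carbons. C3-C1 moves from 1.23 Å before the step to 1.27 Å in the transition structure and to 1.34 Å after the step. Before the step the angle Au2-C3-C1 is 73°, at the transition state 108°, after the step 127°. Last, the phosphine on the metal. The angle P5-Au2-C3 moves from 178° at the transition state to 179° after the step.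

Now I turn to the cost. OrbMol v2 was fitted to ωB97M-V/def2-TZVPD; a small network trained at that level on like steps corrected its electronic energies. I take the energies in turn. The measure is gas-phase electronic energy, from the starting form, if nothing else is said. The forward climb gives me an activation barrier of 22.3 kcal/mol in electronic energy. A single starting conformer underlies the barrier. I also note an activation barrier of 18.0 kcal/mol in electronic energy for the way back. The second minimum sits 4.3 kcal/mol above the first in electronic energy. The electronic energies hold no zero-point energy. On the thermal side I take 23.9 kcal/mol as the free energy of activation at 298 K and one atmosphere (Grimme's treatment of low modes). In free energy at 298 K the end lies at 8.6 kcal/mol against the start. The correction enters the electronic energy only, and the thermal terms are the potential's own.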